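The reactant `Cc1nnc(N)[nH]1` is a ring of five atoms. With labels it reads `C[c:9]1[n:2][n:7][c:3](N)[nH:1]1`. C9 carries a methyl group and is bonded to N2 and to N1. N1 carries a hydrogen. C3 carries an amino group and sits between N1 and N7. N2 and N7 are bonded to each other.

What has to change to reach `[H]/[N:1]=[C:3](\N)[N:7]1[N:2]=[C:9]1C`? In the product, N7, N2 and C9 make up a ring of three atoms, so a bond from C9 to N7 is needed. C9-N7 forms. N1 is no longer attached to C9 in the product. N1-C9 breaks. N1 keeps its hydrogen and stays on C3, and N1-C3 rises to a double bond. C3 keeps its amino group and hangs on N7, now outside the small ring.

Which atoms take part at the saddle point? They are C9, N7, C3 and N1, and at the saddle point the reacting atoms form a ring of four atoms. The methyl group stays on C9 and the amino group stays on C3 throughout.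

How high is the saddle point above the reactant? An energy needs a convention: the level is B3LYP-D3(BJ)/def2-SVP in the gas phase and the energies are given in electronic energy, unless something else is named; a barrier is counted from the minimum at the reactant end of the path. The calculation gives a 92.6 kcal/mol barrier in electronic energy above the minimum at the reactant end of the path at B3LYP-D3(BJ)/def2-SVP in the gas phase. For the way from one minimum to the other it gives a 59.0 kcal/mol reaction energy in electronic energy between the minima at the two ends of the path at B3LYP-D3(BJ)/def2-SVP in the gas phase.

The saddle point and both minima were optimised once. Every further level is a single point on those structures. How much does the barrier move from level to level?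

Which level comes next by name? The calculation then gives a 92.7 kcal/mol barrier in electronic energy above the minimum at the reactant end of the path at B3LYP/def2-SVP//B3LYP-D3(BJ)/def2-SVP in the gas phase, and beside it stands a 59.1 kcal/mol reaction energy in electronic energy between the minima at the two ends of the path at B3LYP/def2-SVP//B3LYP-D3(BJ)/def2-SVP in the gas phase. As for the shift, set against B3LYP-D3(BJ)/def2-SVP, B3LYP/def2-SVP//B3LYP-D3(BJ)/def2-SVP moves the barrier, counted from the minimum at the reactant end of the path, by 0.2 kcal/mol, which counts as about the same, both in electronic energy in the gas phase.

What does the next level give? The answer of the calculation is a 92.1 kcal/mol barrier in electronic energy above the minimum at the reactant end of the path at M06-2X/def2-TZVP//B3LYP-D3(BJ)/def2-SVP in the gas phase, with a 57.4 kcal/mol reaction energy in electronic energy between the minima at the two ends of the path at M06-2X/def2-TZVP//B3LYP-D3(BJ)/def2-SVP in the gas phase. As for the shift, set against B3LYP-D3(BJ)/def2-SVP, M06-2X/def2-TZVP//B3LYP-D3(BJ)/def2-SVP moves the barrier, counted from the minimum at the reactant end of the path, by 0.5 kcal/mol, which counts as about the same, both in electronic energy in the gas phase.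

One level remains. Here the calculation gives a 90.7 kcal/mol barrier in electronic energy above the minimum at the reactant end of the path at ωB97M-V/def2-TZVP//B3LYP-D3(BJ)/def2-SVP in the gas phase, along with a 57.2 kcal/mol reaction energy in electronic energy between the minima at the two ends of the path at ωB97M-V/def2-TZVP//B3LYP-D3(BJ)/def2-SVP in the gas phase. As for the shift, set against B3LYP-D3(BJ)/def2-SVP, ωB97M-V/def2-TZVP//B3LYP-D3(BJ)/def2-SVP lowers the barrier, counted from the minimum at the reactant end of the path, by 1.8 kcal/mol, both in electronic energy in the gas phase.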